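In `O=C1CC[N+:2](=[CH2:1])[N-:4]1.CCO[C:3]#[CH:6]>>CCO[C:3]1=[CH:6][CH2:1][N:2]2CCC(=O)[N:4]21`, two bonds have to be made, C1-C6 and N4-C3, and none has to be broken. As drawn, from left to right, this step is a 1,3-dipolar cycloaddition of an azomethine imine to an alkyne. One reactant is a cyclic azomethine imine: N2 and N4 are bonded to each other in a five-membered ring completed by two methylene carbons and a carbonyl carbon, and that carbonyl carbon is attached to N4. N2 carries the formal positive charge and a double bond to C1, a methylene carbon outside the ring, while N4 carries the formal negative charge. The other reactant, ethoxyacetylene, is a terminal alkyne: C3 bears the ethoxy group and C6 bears one hydrogen. C1-C6 forms between the methylene end and the hydrogen-bearing alkyne carbon, and N4-C3 forms between the anionic nitrogen and the ethoxy-bearing carbon. C1-N2 drops to a single bond, and the triple bond C6-C3 drops to a double bond. The product bears no formal charge and has a second five-membered ring, made of N2, C1, C6, C3 and N4, which shares N2 and N4 with the original ring. Every barrier here is an electronic energy at B3LYP-D3(BJ)/def2-SVP; nothing was optimised in a solvent model: the gas-phase geometries are kept, and the energy in such a model is computed on them as they are; as its zero a barrier has the separated molecules. This step has a barrier of 6.5 kcal/mol in a conductor-like polarizable continuum model of acetonitrile and one of 5.6 kcal/mol in the SMD (solvation model based on density) continuum model of acetonitrile: the change of model shifts the barrier by -0.9 kcal/mol. Taking the 207 counted steps of the class together, the shift of the barrier has -0.7 kcal/mol as its median and -1.3 kcal/mol to -0.3 kcal/mol as the span of eight in ten; this step, itself counted, lies within that span. Where a further step of this class comes in, the barrier in the conductor-like model of acetonitrile less 0.7 kcal/mol serves as the estimate of the one in the SMD model of acetonitrile; the margin that goes with the estimate is 0.6 kcal/mol, the span's greatest distance from the median; that margin is on the change of model alone; more than half of the median shift is margin here (0.6 kcal/mol of 0.7 kcal/mol): the direction carries to a further step, the size much less so. Worked through for this step, 6.5 kcal/mol less 0.7 kcal/mol equals 5.8 kcal/mol, beside 5.6 kcal/mol computed in the SMD model of acetonitrile; the gap, 0.2 kcal/mol, lies inside the margin; had nothing been taken off, 0.9 kcal/mol would lie between the two.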